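Notes for later. Reactant end of the path: `CC(C)(C)[S@:7](=[O:4])[S:9][CH2:5]C#N`, every bond as drawn. S7 is the stereocentre here; it carries the tert-butyl group, a double bond to O4 and a single bond to S9. S9 is bonded on to C5, and C5 holds the cyano group, H5 and one other hydrogen. Nothing joins O4 to H5 on this side.

The step as drawn: `CC(C)(C)[S@:7](=[O:4])[S:9][CH2:5]C#N>>CC(C)(C)[S:7][OH:4].N#C[CH:5]=[S:9]`. As drawn, from left to right, this step is a syn elimination of a thiosulfinate over five centres, giving a thiocarbonyl compound and a sulfenic acid.

Comparing the two sides term by term: the right side has two molecules, `CC(C)(C)[S:7][OH:4]` with S7, O4 and H5, and `N#C[CH:5]=[S:9]` with C5 and S9. H5-O4 forms. H5-C5 breaks. S9-S7 breaks, and it is the one link between the two molecules on the right side. C5-S9 rises to a double bond, and S7-O4 drops to a single bond. Going round the atoms, H5, O4, S7, S9 and C5 make a ring of five atoms at the transition state, with H5 as the atom that crosses from C5 to O4.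

Some things stay open, and each gets its answer along the way. Next come energies and bond orders. The level is B3LYP-D3(BJ)/def2-SVP in the gas phase, the energies are given in electronic energy and a barrier is counted from the minimum at the reactant end of the path, unless something else is named. Bond orders are Wiberg bond orders in the IAO basis.

With an eye on H5, O4, C5 and S9, once 4% of the stretch of the path in which the bonds change lies behind, the electronic energy at B3LYP-D3(BJ)/def2-SVP in the gas phase has come to 2.2 kcal/mol above the minimum at the reactant end of the path; H5-O4 measures 1.76 Å (bond order 0.10), H5-C5 measures 1.12 Å (0.82), S9-S7 measures 2.38 Å (0.68).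

Where does the transition state for moving H5 from C5 to O4 lie? The transition state lies at 45% of the stretch of the path in which the bonds change. The climb to the saddle point of that H5 transfer comes out as a 12.6 kcal/mol barrier in electronic energy above the minimum at the reactant end of the path at B3LYP-D3(BJ)/def2-SVP in the gas phase. Beside that stands a 21.0 kcal/mol barrier in electronic energy above the minimum at the reactant end of the path at ωB97M-V/def2-TZVP//B3LYP-D3(BJ)/def2-SVP in the gas phase.

How far have the three forming and breaking bonds come at the saddle point? At the transition state the three forming and breaking bonds stand, on average, at 54% of their change in bond order; under 40% counts as early and over 60% as late, so it is central; the per cent of the stretch measures something else, the place on the way.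

Do H5-C5 and H5-O4 change together or one after the other? Along the path H5-C5 and H5-O4 change together.

And what about S9-S7 at the transition state? At the transition state, H5-C5 is further along than S9-S7.

Looking at H5 and S9 once more, once 49% of the stretch of the path in which the bonds change lies behind, the electronic energy at B3LYP-D3(BJ)/def2-SVP in the gas phase has come to 12.3 kcal/mol above the minimum at the reactant end of the path; H5-O4 measures 1.10 Å (bond order 0.58), H5-C5 measures 1.53 Å (0.29), S9-S7 measures 2.48 Å (0.49).

The path goes on beyond the point at 49% of that stretch: the energy there is still 3.7 kcal/mol above the minimum at the product end of the path. The step has a reaction energy that comes to 8.6 kcal/mol in electronic energy between the minima at the two ends of the path at B3LYP-D3(BJ)/def2-SVP in the gas phase. A basis as small as def2-SVP describes oxidised sulfur poorly. B3LYP-D3(BJ)/def2-SVP puts this step's reaction energy too low: on the same geometries ωB97M-V/def2-TZVP gives +19.4 kcal/mol.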